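Bonds to account for in `C(NO)([C@@H:1]([C@H:8]([O:6][C:5](=[O:4])C)C)NC(c1c(cc(cc1)C#CC#CC1CC1)C#N)=O)=O>>C[C:5](=[O:6])[OH:4].C1C(C1)C#CC#Cc1ccc(c(c1)C#N)C(=O)N/[C:1](=[CH:8]\C)C(=O)NO`: O4-H1 forms, O6-C8 breaks, C1-H1 breaks. This is a loss of acetic acid from an acetate. H1 sits on C1 in the reactant and on O4 in the product. O4 is the carbonyl oxygen of the acetate, O6 is the oxygen joined to C8, and both are bonded to C5. In the drawn structures C5-O4 falls to a single bond, C5-O6 becomes a double bond, and C8-C1 turns into a double bond.

Neighbours: C8 carries a methyl group besides the acetate. C1 carries the amide nitrogen and a hydroxamic acid group. The acyl part of that amide is an aryl ring bearing a cyano group and a diyne capped by a cyclopropane ring.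

Open questions for later me: how stretched are O6-C8 and C1-H1 in the transition structure, how close is H1 to O4, and how high does the barrier lie?

Baseline: the two breaking bonds have O6-C8 measuring 1.43 Å at the path's reactant end and a C1-H1 distance of 1.09 Å at the path's reactant end. The saddle point shows O4-H1 measuring 1.13 Å and O6-C8 at 1.80 Å and C1-H1 at 1.49 Å. For comparison, the acid has an O4-H1 length of 0.99 Å in the path's last minimum.

Distances alone leave the electronic picture open. The Wiberg bond orders stem from GFN2-xTB. The three bonds that appear or disappear in the drawing carry a bond order of 0.55 for O4-H1 at the saddle point, a bond order of 0.50 for O6-C8 and a bond order of 0.28 for C1-H1. And the bonds around C5, along with C8-C1? Here the calculation finds a bond order of 1.36 for C5-O4, a bond order of 1.46 for C5-O6 and a bond order of 1.21 for C8-C1.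

Now the energy. Geometries and energies rest on the neural network potential OrbMol v2. The potential stands in for ωB97M-V in def2-TZVPD. Each electronic energy includes a correction from a small network trained on similar steps at the potential's target DFT level. The scale is gas-phase electronic energy, from the starting minimum. How high is the climb? The calculation arrives at a barrier of 45.6 kcal/mol. And where does the step finish? On the product side stands an energy change of 2.4 kcal/mol from the first minimum to the last, where the products lie together as one complex. The path was traced from one initial conformer. The electronic energies include no zero-point energy, and a hydrogen moves in this step. A hydrogen bond that is not drawn joins the former H1 to a carbonyl oxygen at the end. The drawing leaves out a hydrogen bond from a hydrogen on nitrogen to O6, present at the end.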